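Let us begin at the board with what the drawing hands us. On one side stands the nitrone `CC(=O)/[CH:8]=[N+:3](/C)[O-:5]`. Its C8 carries one hydrogen and an acetyl group, so a carbonyl group sits right next to a reacting carbon. C8 is joined by a double bond to N3, N3 carries a methyl group and a formal positive charge, and O5 on N3 carries a formal negative charge. On the other side stands the alkyne `c1coc([C:9]#[CH:1])c1`. Its C9 carries a furan ring, attached through the ring carbon next to the ring oxygen, and its C1 carries one hydrogen, so the two ends of the triple bond C9-C1 differ.

The whole change, as we write it, is `CC(=O)/[CH:8]=[N+:3](/C)[O-:5].c1coc([C:9]#[CH:1])c1>>CC(=O)[C@H:8]1[N:3](C)[O:5][CH:1]=[C:9]1c1ccco1`. As drawn, from left to right, this step is a 1,3-dipolar cycloaddition of a nitrone to an alkyne. Reading across the arrow, we pair the atoms: C8 meets C9 and O5 meets C1. C8-C9 forms, and O5-C1 forms. C8-N3 drops to a single bond. C9-C1 is triple on the left of the arrow and double on the right. The product `CC(=O)[C@@H:8]1[C:9](c2ccco2)=[CH:1][O:5][N:3]1C` holds a ring of five atoms, with the acetyl group and the furan ring on neighbouring ring carbons. In it, N3 keeps its methyl group and C1 keeps its hydrogen.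

So far the drawing; now we need numbers, and first our terms. What follows is electronic energy at B3LYP-D3(BJ)/def2-SVP in the gas phase, with each barrier counted from the complex of the two partners, wherever nothing else is named. Likewise, the charges are IAO charges and the bond orders are of Wiberg's kind, in the IAO basis.

We walk along the path from the reactant end with our eye on C8-C9 and O5-C1. Once 4% of the stretch of the path in which the bonds change lies behind, the electronic energy at B3LYP-D3(BJ)/def2-SVP in the gas phase has come to 7.2 kcal/mol above the complex of the two partners; C8-C9 measures 2.71 Å (bond order 0.05), O5-C1 measures 2.43 Å (0.08).

Where does the transition state lie? The transition state is reached at 44% of the stretch of the path in which the bonds change. How high does it stand? The calculation finds a barrier that comes to 15.4 kcal/mol above the complex of the two partners, in electronic energy at B3LYP-D3(BJ)/def2-SVP in the gas phase. Right beside it we set a barrier that comes to 17.3 kcal/mol above the complex of the two partners, in electronic energy at ωB97M-V/def2-TZVP//B3LYP-D3(BJ)/def2-SVP in the gas phase. At this saddle point the reacting atoms form a ring of five atoms, and the shape is s-trans: the non-reacting carbonyl group on C8 has its oxygen on the side of its bond to C8 away from the double bond C8-N3. How far have the bond changes come at this saddle point? Judged by how far the bond changes have come at the transition state, 32% on average (under 40% early, over 60% late), the transition state is early; the per cent of the stretch says where it lies on the way, which is another measure. Along the path the bonds change in one stage.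

Beyond the saddle point our eye stays on C8-C9 and O5-C1. Once 76% of the stretch of the path in which the bonds change lies behind, the electronic energy at B3LYP-D3(BJ)/def2-SVP in the gas phase has come to 3.9 kcal/mol below the complex of the two partners; C8-C9 measures 1.88 Å (bond order 0.72), O5-C1 measures 1.63 Å (0.83). The path goes on beyond the point at 76% of that stretch: the energy there is still 35.0 kcal/mol above the minimum at the product end of the path. The step as a whole carries a reaction energy that comes to -38.9 kcal/mol between the minima at the two ends of the path, in electronic energy at B3LYP-D3(BJ)/def2-SVP in the gas phase.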